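I start with what the forecaster had in hand. It had the drawn structures, the bonds that change, the level, the medium and the question. It had no number from the calculation. I begin at the same place, with the drawing alone.

Here is the step: `CO/[CH:2]=[CH:8]/[CH:4]=[CH:3]/CCC[CH:6]=[CH2:7]>>CO[C@@H:2]1[CH2:7][C@H:6]2CCC[C@@H:3]2[CH:4]=[CH:8]1`

As drawn, from left to right, this step is an intramolecular Diels-Alder reaction.

I read the chain from the methoxy end. The methoxy group sits on C2. C2 is double-bonded to C8. C8 is joined to C4 by a single bond. C4 is double-bonded to C3. That makes a diene running from C2 to C3. From C3, a tether of three methylene groups reaches C6. C6 is double-bonded to the terminal carbon C7, and that pair is the vinyl end.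

Now the bond changes. C3-C6 is a new bond, and it closes the ring through the tether. C2-C7 is the second new bond, and it closes the ring through the former diene. C4-C8 rises to a double bond. C3-C4 drops to a single bond. C8-C2 drops to a single bond. C6-C7 drops to a single bond as well. The product, `CO[C@H]1C=C[C@H]2CCC[C@@H]2C1`, holds a five-membered ring fused to a six-membered ring. The path in question is the trans one.

Now I follow the forecaster. How high should the barrier be? The forecaster reasoned that the methoxy group would push electrons into the diene. It expected that push to stay mild because the vinyl end carries no acceptor. The forecaster thought the tether would cost energy to bend. It expected the trans arrangement to be a little less comfortable than the cis one. From these points the forecaster inferred one figure for the barrier.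

What about the two forming bonds? The forecaster reasoned that the tether would force C3 and C6 close, so C3-C6 should be the shorter bond at the transition state. It expected C2-C7 to be the longer one.

And where on the path should the transition state sit? The forecaster pictured the diene as only partly flattened toward the product ring. The forecaster concluded that the transition state would be central.

Now I turn to the calculation, and I take the height of the climb first. Unless the sentence names something else, read every energy as electronic energy at ωB97M-V/def2-TZVP on geometries from B3LYP-D3(BJ)/def2-SVP in the gas phase and every barrier as measured from the minimum at the reactant end of the path. The calculation gives a 26.0 kcal/mol barrier in electronic energy above the minimum at the reactant end of the path at ωB97M-V/def2-TZVP//B3LYP-D3(BJ)/def2-SVP in the gas phase. The blind forecast of 27.0 kcal/mol for the barrier in electronic energy above the minimum at the reactant end of the path at ωB97M-V/def2-TZVP//B3LYP-D3(BJ)/def2-SVP in the gas phase turned out 1.0 kcal/mol too high, which counts as a hit.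

I note the energy of the whole step as well. The two ends of the step are separated by a reaction energy of -33.6 kcal/mol in electronic energy between the minima at the two ends of the path at ωB97M-V/def2-TZVP//B3LYP-D3(BJ)/def2-SVP in the gas phase. The path has a single stage. That is the energy done, and I move on to the geometry.

I take the new bond through the tether. The optimised structure has C3-C6 measuring 2.14 Å at the transition state. The forecast of 2.15 Å for C3-C6 turned out 0.01 Å too long, which counts as a hit. For scale, I set beside it C3-C6 measuring 1.53 Å at the product end of the path.

The other new bond comes next. The same structure has C2-C7 measuring 2.24 Å at the transition state. The forecast of 2.35 Å for C2-C7 turned out 0.11 Å too long, which counts as a hit. Its finished form is C2-C7 measuring 1.55 Å at the product end of the path. I put the two saddle-point distances side by side: C2-C7 at the transition state, 2.24 Å, is longer than C3-C6, 2.14 Å.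

Lengths alone are one view, and I want electrons too. The charges are IAO charges and the bond orders are of Wiberg's kind, in the IAO basis, at B3LYP-D3(BJ)/def2-SVP. Charges come first, each atom at the reactant end and then at the saddle point. The tether end of the diene carries a charge of -0.14 e on C3 at the reactant end of the path, then a charge of -0.11 e on C3 at the transition state. At the methoxy end I find a charge of 0.07 e on C2 at the reactant end of the path, then a charge of 0.09 e on C2 at the transition state. The inner vinyl carbon carries a charge of -0.11 e on C6 at the reactant end of the path, then a charge of -0.11 e on C6 at the transition state. The terminal carbon carries a charge of -0.31 e on C7 at the reactant end of the path, then a charge of -0.31 e on C7 at the transition state.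

Now the bond orders, new bonds first. The bond order of C3-C6 at the transition state, 0.40, and that of C2-C7, 0.37, are about the same. The chain from C3 to C2 carries a bond order of 1.43 for C3-C4 at the transition state, a bond order of 1.41 for C4-C8 and a bond order of 1.40 for C8-C2. The vinyl end carries a bond order of 1.48 for C6-C7.

How far along are the new bonds? C3-C6 has made 41% of its change in bond order. For the second bond, C2-C7 has made 37% of its change in bond order. Side by side, at the transition state, C3-C6 and C2-C7 are about equally far along. Over the pair, the two forming bonds have made 39% of their change in bond order on average at the transition state.

Where, then, does the transition state sit on the path? The blind forecast that the transition state would be central does not hold: the transition state is early.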